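`C[C:2]([CH3:9])=[CH:4]/[CH:8]=[N:1]/Cc1ccccc1>>C[C:2](=[CH2:9])/[CH:4]=[CH:8]\[NH:1]Cc1ccccc1`

`C[C:2]([CH3:9])=[CH:4]/[CH:8]=[N:1]/C1CC1>>C[C:2](=[CH2:9])/[CH:4]=[CH:8]\[NH:1]C1CC1`

As drawn, from left to right, either reaction is a [1,5] sigmatropic shift of hydrogen from a methyl group, cis to the imine carbon and facing the lone pair of nitrogen, to the nitrogen of a 1-azadiene, giving a dienamine.

One group is changed between the two structures: the benzyl member carries a benzyl group on N1, and the cyclopropyl member carries a cyclopropyl group on N1. The benzyl group is a methylene carbon bearing a phenyl ring of six carbons. The cyclopropyl group is a ring of three carbons, attached through one of them. The rest of the two reactants is the same. Each is an imine: N1 is double-bonded to C8, C8 is joined to C4, C4 is double-bonded to C2, and C2 bears two methyl groups. One of these methyl groups, C9, holds the hydrogen H9. In both reactions H9-N1 forms and H9-C9 breaks. Along the chain, C9-C2 rises to a double bond, C2-C4 drops to a single bond, C4-C8 rises to a double bond and C8-N1 drops to a single bond. The changed group sits directly on N1, an atom that gains a bond. Each product is a dienamine with a methylene end at C9, the remaining methyl group on C2, and N1 bearing the former H9 beside the benzyl or cyclopropyl group.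

At 1.0 kcal/mol or less a gap counts as too close to call; the energies in both media rest on the geometries optimised in the gas phase; all barriers here are electronic energies from one level, B3LYP-D3(BJ)/def2-SVP; the two barriers have the same kind of zero: the reactant at its lowest located minimum.

In the gas phase the barrier is 25.7 kcal/mol for the benzyl member and 28.6 kcal/mol for the cyclopropyl member: the benzyl member has the lower barrier, by 2.9 kcal/mol.

For the benzyl member the barrier in a conductor-like polarizable continuum model of acetonitrile is 26.0 kcal/mol, for the cyclopropyl member it is 30.0 kcal/mol; the benzyl member's is the lower by 4.0 kcal/mol.

Going from the gas phase to the conductor-like model of acetonitrile, the barrier of the benzyl member moves by +0.3 kcal/mol, that of the cyclopropyl member by +1.4 kcal/mol; the cyclopropyl member's barrier less the benzyl member's makes a gap of +2.9 kcal/mol before the change and of +4.0 kcal/mol after, a move of 1.1 kcal/mol.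

Taking the counted pairs of the class together, 163 pairs of 135 reactions, 0.5 kcal/mol is the median size of a barrier's move and 0.4 kcal/mol that of a gap's; eight of ten gaps move by 1.0 kcal/mol or less; of the 91 pairs with a called gap in the gas phase the order is the same in the conductor-like model of acetonitrile for 85, the other way round for none and too close to call for 6; this pair is among those counted.

When a further pair of the class is taken up, take the gap in the gas phase as the estimate of the gap in the conductor-like model of acetonitrile, usually to within 1.0 kcal/mol; against a gap's 0.4 kcal/mol, a barrier's own median move is 0.5 kcal/mol: more, but not twice as much; these numbers are on the change of medium alone, not on how true the continuum model is.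

Worked on this pair: a move of 1.1 kcal/mol, beyond the allowance of 1.0 kcal/mol; the pair's order holds: the benzyl member has the lower barrier in the gas phase and in the conductor-like model of acetonitrile.

How often such an estimate holds was counted on some computed cases of the class; for further cases it may hold less often.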